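What do the drawn structures show before any energy is asked for? In `C/[N+:2]([CH2-:3])=[CH:1]\C#N` the nitrogen N2 bears a methyl group and a formal positive charge. On one side of it stands C1 with a cyano group, on the other the methylene end C3 with the formal negative charge. In `C[Si](C)(C)[C:5]#[CH:7]` the triple bond joins C5, which bears the trimethylsilyl group, to C7, which bears a hydrogen. The product `C[Si](C)(C)[C:5]1=[CH:7][C@@H:1](C#N)[N:2](C)[CH2:3]1` has a five-membered ring. C1-C7 forms and C3-C5 forms in the same step, while C7-C5 drops to a double bond and C1-N2 to a single bond.

How high a climb would one expect from that alone? The forecaster reasoned that the silyl group on the alkyne should add something to the barrier. It reasoned that the ylide should nevertheless be a very reactive partner. For the reaction energy, the forecaster argued that two new carbon-carbon single bonds should outweigh one spent pi bond of the alkyne and the delocalisation of a charge-separated ylide. It expected a strongly negative value.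

A number means nothing until its convention is fixed: what follows is electronic energy at ωB97M-V/def2-TZVP on geometries from B3LYP-D3(BJ)/def2-SVP in the gas phase wherever nothing else is named, with each barrier counted from the separated molecules. For this saddle point the calculation finds a barrier of 0.3 kcal/mol in electronic energy above the separated molecules at ωB97M-V/def2-TZVP//B3LYP-D3(BJ)/def2-SVP in the gas phase. On the height of the climb, the blind forecast of 15.0 kcal/mol for the barrier in electronic energy above the separated molecules at ωB97M-V/def2-TZVP//B3LYP-D3(BJ)/def2-SVP in the gas phase came out 14.7 kcal/mol too high. The two sides of the reaction are separated by a reaction energy of -70.4 kcal/mol in electronic energy between the separate, relaxed molecules of the two sides at ωB97M-V/def2-TZVP//B3LYP-D3(BJ)/def2-SVP in the gas phase. The blind forecast of -56.0 kcal/mol for the reaction energy in electronic energy between the separate, relaxed molecules of the two sides at ωB97M-V/def2-TZVP//B3LYP-D3(BJ)/def2-SVP in the gas phase came out 14.4 kcal/mol too high.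

Which kind of energy is meant, though? With the vibrational ground level counted in, one obtains a barrier of 1.5 kcal/mol in electronic energy with zero-point energy above the separated molecules at ωB97M-V/def2-TZVP//B3LYP-D3(BJ)/def2-SVP in the gas phase. The enthalpy of activation is the enthalpy of the saddle point minus that of the starting molecules, thermal energy included. Here it is a barrier of 1.1 kcal/mol in enthalpy above the separated molecules at ωB97M-V/def2-TZVP//B3LYP-D3(BJ)/def2-SVP in the gas phase. The next kind in line yields a barrier of 13.4 kcal/mol in free energy (harmonic, 1 atm) above the separated molecules at ωB97M-V/def2-TZVP//B3LYP-D3(BJ)/def2-SVP in the gas phase. What does the handling of the soft vibrations do to it? That treatment leads to a barrier of 14.4 kcal/mol in free energy (low modes after Grimme, 1 atm) above the separated molecules at ωB97M-V/def2-TZVP//B3LYP-D3(BJ)/def2-SVP in the gas phase. And the standard state? With it changed, the same saddle point stands at a barrier of 12.5 kcal/mol in free energy (low modes after Grimme, 1 M) above the separated molecules at ωB97M-V/def2-TZVP//B3LYP-D3(BJ)/def2-SVP in the gas phase.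

What remains to be known is the dependence on the level, geometries untouched: the barrier in electronic energy above the separated molecules in the gas phase, always with the saddle point and the minima on both sides as optimised at B3LYP-D3(BJ)/def2-SVP, comes to -2.4 kcal/mol at B3LYP-D3(BJ)/def2-SVP, 0.2 kcal/mol at B3LYP-D3(BJ)/def2-TZVP, -0.5 kcal/mol at ωB97X-D/def2-SVP, 1.9 kcal/mol at ωB97X-D/def2-TZVP and 0.3 kcal/mol at ωB97M-V/def2-TZVP. Against the geometry's own level, going from B3LYP-D3(BJ)/def2-SVP to B3LYP-D3(BJ)/def2-TZVP//B3LYP-D3(BJ)/def2-SVP, in electronic energy in the gas phase, raises the barrier, counted from the separated molecules, by 2.6 kcal/mol. With the other functional, going from B3LYP-D3(BJ)/def2-SVP to ωB97X-D/def2-SVP//B3LYP-D3(BJ)/def2-SVP, in electronic energy in the gas phase, raises the barrier, counted from the separated molecules, by 1.9 kcal/mol, and going from B3LYP-D3(BJ)/def2-SVP to ωB97X-D/def2-TZVP//B3LYP-D3(BJ)/def2-SVP, in electronic energy in the gas phase, raises the barrier, counted from the separated molecules, by 4.3 kcal/mol.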